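Question: for the step `COC(=O)[C:6]1=[C:2]([Si](C)(C)C)[CH2:1][N:9]=[N:7][CH2:4]1>>COC(=O)[C:6]([C:2]([Si](C)(C)C)=[CH2:1])=[CH2:4].[N:9]#[N:7]`, how high is the barrier and what does the transition state look like?

The forecaster could see the structures and the bonds that change, along with the level and the medium, and it could see no number of the calculation.

As drawn, from left to right, this step is a retro-Diels-Alder loss of dinitrogen from a 3,6-dihydropyridazine to a diene.

The drawing comes first. The ring has six atoms: C1, C2, C6, C4, N7 and N9. C2 carries the trimethylsilyl group and C6 carries the ester group, and these two carbons share the ring double bond. C1 and C4 are the methylene ends, bonded to N9 and N7, and the two nitrogens are joined by a double bond. C1-N9 and C4-N7 break, and N7 and N9 leave as dinitrogen. C2-C6 drops to a single bond. C1-C2 rises to a double bond, and so does C6-C4.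

The forecaster reasoned that the loss of dinitrogen should be strongly exergonic because the triple bond forms and the product diene is conjugated. It judged that the two substituents should have a moderate effect because neither would touch a breaking bond directly. The forecaster expected a free energy barrier eased by the stability of the leaving dinitrogen. The forecaster reasoned that so exergonic a step should have an early transition state. It expected the two carbon-nitrogen bonds to be stretched only moderately at that point. It expected the bond on the ester side to be the slightly more stretched one, since that group should better stabilise the developing double bond.

The answer starts with the energy. What follows is free energy (low modes after Grimme, 1 M) at ωB97M-V/def2-TZVP on geometries from B3LYP-D3(BJ)/def2-SVP in the gas phase wherever nothing else is named, with each barrier counted from the minimum at the reactant end of the path. The calculation finds an 11.4 kcal/mol barrier in free energy (low modes after Grimme, 1 M) above the minimum at the reactant end of the path at ωB97M-V/def2-TZVP//B3LYP-D3(BJ)/def2-SVP in the gas phase. The blind forecast of 29.0 kcal/mol for the barrier in free energy (low modes after Grimme, 1 M) above the minimum at the reactant end of the path at ωB97M-V/def2-TZVP//B3LYP-D3(BJ)/def2-SVP in the gas phase lies 17.6 kcal/mol over the calculated value. The path has a single stage. For the whole step the energy balance is a -40.4 kcal/mol reaction energy in free energy (low modes after Grimme, 1 M) between the minima at the two ends of the path at ωB97M-V/def2-TZVP//B3LYP-D3(BJ)/def2-SVP in the gas phase.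

The optimised saddle point has a single imaginary frequency of 519i cm-1. In that mode, C1-N9 makes up 55% of the stretching of the two breaking bonds in the imaginary mode, and C4-N7 makes up 45% of the stretching of the two breaking bonds in the imaginary mode.

Next come the two distances. The optimised ring has C1-N9 at 1.51 Å at the reactant end of the path, and the saddle point has C1-N9 at 1.92 Å at the transition state. The forecast of 2.10 Å for C1-N9 is 0.18 Å longer than the calculated value. On the side of the ester group, the distance runs from C4-N7 at 1.50 Å at the reactant end of the path to C4-N7 at 1.77 Å at the transition state. The forecast of 2.15 Å for C4-N7 is 0.38 Å longer than the calculated value. The forecast that the bond on the ester side would be the more stretched one does not hold: C1-N9, on the silyl side, is stretched further.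

What remains is the electronic description of the saddle point. Charges are IAO charges and bond orders are Wiberg bond orders in the IAO basis, at B3LYP-D3(BJ)/def2-SVP. The two nitrogens start with N7 with a charge of -0.09 e at the reactant end of the path and N9 with a charge of -0.09 e. The saddle point has N7 with a charge of -0.04 e at the transition state and N9 with a charge of -0.05 e. The two breaking bonds appear as C1-N9 with a bond order of 0.52 and C4-N7 with a bond order of 0.61. The carbon frame shows C1-C2 with a bond order of 1.34, C6-C4 with a bond order of 1.24 and C2-C6 with a bond order of 1.44. The nitrogen pair has N7-N9 with a bond order of 2.38. Measured against the two ends of the path, C1-N9 has made 45% of its change in bond order, and C4-N7 has made 36% of its change in bond order. On average the two breaking bonds stand at 41% of their change in bond order, with a synchronicity of 0.88 at the transition state. The blind forecast that the transition state would be early does not hold: this is a central transition state.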